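How far along its path does the saddle point of this step lie, how does that position go with the reaction energy inside its class and from class to class, and does this step go with its class?

The answer begins at the reactant end of the path, before any bond has started to change. There stands one neutral molecule, `C/C(C(=O)N(C)C)=[C:8]1/[CH2:1][C:4](=O)[O:9]1`. The step as drawn is `C/C(C(=O)N(C)C)=[C:8]1/[CH2:1][C:4](=O)[O:9]1>>CC(C(=O)N(C)C)=[C:8]=[CH2:1].O=[C:4]=[O:9]`. The step drawn here, read from left to right, is a loss of carbon dioxide from a 4-alkylidene beta-lactone to an allene.

Take the reactant atom by atom. Its ring has four members, C8, C1, C4 and O9, and the ring closes through the link from O9 to C8. C1 is a methylene carbon with two hydrogens, bonded to C8 on one side and to C4 on the other. C4 is a carbonyl carbon: it has a doubly bonded oxygen outside the ring and a single bond to O9 inside it. O9 is the ring oxygen, singly bonded to C4 and to C8. C8 bears no hydrogen; it has single bonds to C1 and O9 and a double bond to a carbon outside the ring. That outer alkene carbon carries a methyl group and a dimethylamide group, attached through the amide carbonyl carbon, and the amide nitrogen has two methyl groups of its own. So every substituent stands on the outer alkene carbon, next to C8, while C1 carries hydrogens alone.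

Now the changes between the two ends. Two bonds break, C1-C4 and O9-C8. Both are ring bonds, and they share no atom, so the ring opens into two fragments. No new bond joins two atoms that were apart in the reactant. C1-C8 rises to a double bond, and C4-O9 rises to a double bond. The fragment holding C4 and O9 keeps the carbonyl oxygen and departs as carbon dioxide, `O=[C:4]=[O:9]`, in which C4 has a double bond to each oxygen. The other fragment is the allene `[CH2:1]=[C:8]=C(C)C(=O)N(C)C`. In it C1 is the terminal methylene, C8 is the central carbon with a double bond on each side, and the outer alkene carbon, with its methyl and dimethylamide groups, is the other end.

A bond's progress is the share made of its change in Wiberg bond order from end to end of the path; the energies, electronic, in the gas phase, at B3LYP-D3(BJ)/def2-SVP, count from the minimum at the reactant end of the path. The step has a barrier of 45.6 kcal/mol and a reaction energy of -3.1 kcal/mol. The saddle point has C1-C4 at 1.78 Å (bond order 0.56) and O9-C8 at 2.16 Å (bond order 0.19). 61%: so far, on the mean, the two breaking bonds have come at the saddle point; over 60 steps of the class, computed alike, the median is 61%, and the middle eight tenths run from 60% to 63%: this step lies at that median. Up to a reaction energy of -3.3 kcal/mol, their median, these steps make up the more downhill half, with saddle points at a median of 62%; the other half at 61%: within a point of each other: in this class the two halves do not part; this step is of the less downhill half. Three classes computed alike, in the order of their median reaction energies, each with that median and with the median of how far the bonds have come at its saddle points: 163 steps of the kind a 1,3-dipolar cycloaddition of a nitrile imine to an alkyne: -107.9 kcal/mol, 15%; 221 steps of the kind a [3,3]-sigmatropic rearrangement of an allylic imidate to an amide (the Overman type): -20.4 kcal/mol, 44%; this step's own class, 60 steps: -3.3 kcal/mol, 61%. In 0 of every 100 steps of this step's class the bond that stands in C1-C4's place is further along at the saddle point than the one in O9-C8's, in 97 the other way round; in 3 the two are level or no call can be made; in this step O9-C8 is the further along. On a next step of this step's class allow for 2 points to either side of the class's median: eight of ten or more of its steps lie within that.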